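`[Pd:6](<-[P:5](c1c(-c2ccccc2)cccc1)(C(C)(C)C)C(C)(C)C)([CH2:3][CH2:4]c1ccc(-c2c(n(nn2)-c2ccc(cc2)OC)C)o1)[Cl:1]`

We begin with what stays put: the furan ring, the triazole on it, the methoxyphenyl group on that triazole, and the bonds Pd6-P5 and Pd6-Cl1 all cross the step intact. Here is the step on the board: `[Pd:6](<-[P:5](c1c(-c2ccccc2)cccc1)(C(C)(C)C)C(C)(C)C)([CH2:3][CH2:4]c1ccc(-c2c(n(nn2)-c2ccc(cc2)OC)C)o1)[Cl:1]>>[PdH:6]<-1(<-[P:5](C(C)(C)C)(c2ccccc2-c2ccccc2)C(C)(C)C)([Cl:1])<-[CH:4](c2oc(-c3nnn(c3C)-c3ccc(cc3)OC)cc2)=[CH2:3]1`. The drawing shows a beta-hydride elimination at palladium. An arrow marks a ligand atom that lends electrons to the metal, and arrows from neighbouring carbons stand together for one side-on hold. OrbMol v2 (a neural network potential) provided the geometries and energies. Now we walk round Pd6 and list what touches it. The ligands on Pd6 at the start include a biphenylyl di-tert-butylphosphine and chloride. On the organic arm, C4 carries the furan ring and C3 is the methylene end. Though it is not drawn, at the start H4 and C4 are already held by Pd6, an agostic contact. We then mark the changes in the bonds. By the drawing, Pd6-H4 forms, and C4-H4 breaks; C4 joins Pd6 as part of the bound alkene. On Pd6, C3 lies opposite P5 at the start and the former H4 opposite Cl1 at the end; rearranged forms were left out.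

The forecaster had the drawing, the type of step and a note on the start, and no number. It reasoned that the start was already far along the path, with the carbon-hydrogen bond weakened and stretched by its contact with the metal. The bulky phosphine kept a neutral, electron-poor palladium short of ligands, no ligand had to leave and no site had to open, and so it looked for a small barrier. It took the strong donor opposite C3 to loosen Pd6-C3 and help it become an olefin contact, and it took chloride opposite the agostic site to leave that site electrophilic. The furyl group on C4 was thought to ease the climb through conjugation, while making the alkene a slightly weaker donor to the metal. With the agostic start already stabilised and the olefin held weakly in a crowded hydride, it looked for a slightly uphill step. It placed the saddle point late, near the hydride in geometry, with Pd6-H4 almost fully formed and C4-H4 well stretched.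

Now we turn to what the calculation found. OrbMol v2 imitates ωB97M-V/def2-TZVPD, and a small network trained at that level on similar steps corrected its electronic energies. We write the energies on the left of the board. Numbers mean gas-phase electronic energy, counted from the starting form. H4 crosses a barrier of 1.5 kcal/mol. A single starting conformer underlies the barrier. The second minimum sits 8.7 kcal/mol below the first. Set against the forecast, the energies read like this: the guess for the barrier, 6.0 kcal/mol, came out 4.5 kcal/mol too high, and the guess for end minus start, 4.0 kcal/mol, proved 12.7 kcal/mol too high.

On the right of the board we put the distances, starting with the bond being given up. C4-H4 is 1.22 Å at the outset and 1.62 Å at the top, and the guess of 1.55 Å for C4-H4 at the transition state proved 0.07 Å too short. We follow H4 onto the metal next. Pd6-H4 moves from 1.54 Å at the top to 1.50 Å at the finish, and the guess for Pd6-H4 at the transition state, 1.58 Å, was 0.04 Å too long. The angle C4-H4-Pd6 moves from 92° at the top to 58° at the finish. We watch the C3-C4 unit after that. Pd6-C4 is 2.30 Å at the outset and 2.27 Å at the top. Pd6-C3 is 2.01 Å at the outset, 2.13 Å at the top and 2.28 Å at the finish, and C3-C4 is 1.40 Å at the top, against 1.47 Å at the outset and 1.36 Å at the finish. The spectator ligands move along with the rest. Pd6-P5 is 2.35 Å at the top, against 2.42 Å at the outset and 2.31 Å at the finish, and at the top Pd6-Cl1 stands at 2.41 Å; it is 2.36 Å at the outset and 2.44 Å at the finish. We finish the board with the fine print on these numbers. In one direction, forward or back, the barrier is near the error of the method. Electronic energies hold no zero-point energy, while a hydrogen moves in this step. Only this step of the cycle was calculated.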